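What has to be known first is what sits on the reacting atoms, and the drawing says it: `CC(=O)N[c:8]1o[cH:4][cH:5][cH:6]1.c1cc(C[CH:7]=[O:2])co1>>CC(=O)N[C@@:8]12O[C@@H:4]([CH:5]=[CH:6]1)[O:2][C@H:7]2Cc1ccoc1`. C8 carries the amide nitrogen and stands next to the ring oxygen. C4, on the other side of that oxygen, carries only hydrogen. C7 is the aldehyde carbon, joined to O2 and to a methylene group that leads to a second furan ring.

As drawn, from left to right, this step is a hetero-Diels-Alder reaction of a diene with a heterodienophile.

C8-C7 forms and C4-O2 forms. C7-O2 drops to a single bond, C8-C6 and C5-C4 drop to single bonds, and C6-C5 rises to a double bond. The saddle point is endo, and the reacting atoms form a ring of six atoms there.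

What could be said of the energy from the structures alone? The forecaster reasoned that the amide nitrogen would raise the electron density at C8, which is probably mistaken, since such a donor raises it at C6 and C4 instead. It mistook C8 for the nucleophilic end, which in this diene is C4, and so reasoned that C8 would attack C7, and that O2 would then close onto C4. The forecaster argued that an unactivated aldehyde would push the barrier up, while the donor nitrogen should pull it back down. On the reaction energy, the forecaster reasoned that two pi bonds would be traded for two sigma bonds. It thought the furan ring and the carbonyl pi bond would be costly to give up. It expected some return at the new acetal carbons C8 and C4. The forecaster concluded that the step would release energy on balance.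

Unless something else is named, an energy here is an electronic energy at ωB97M-V/def2-TZVP on geometries from B3LYP-D3(BJ)/def2-SVP in the gas phase and a barrier is counted from the separated molecules. How high, then, is the saddle point? The calculation places it at a barrier of 20.5 kcal/mol at ωB97M-V/def2-TZVP//B3LYP-D3(BJ)/def2-SVP in the gas phase, in electronic energy, above the separated molecules.

The blind forecast of 21.0 kcal/mol for the barrier in electronic energy above the separated molecules at ωB97M-V/def2-TZVP//B3LYP-D3(BJ)/def2-SVP in the gas phase proved 0.5 kcal/mol too high, which counts as a hit.

But is a bare electronic energy the barrier one wants to quote? Zero-point energy comes first, with a barrier of 22.2 kcal/mol at ωB97M-V/def2-TZVP//B3LYP-D3(BJ)/def2-SVP in the gas phase, in electronic energy with zero-point energy, above the separated molecules. The enthalpy of activation is the difference in enthalpy between the saddle point and the separated molecules, with zero-point and thermal energy counted in. For this step the calculation has a barrier of 21.2 kcal/mol at ωB97M-V/def2-TZVP//B3LYP-D3(BJ)/def2-SVP in the gas phase, in enthalpy, above the separated molecules. Free energy brings a barrier of 37.3 kcal/mol at ωB97M-V/def2-TZVP//B3LYP-D3(BJ)/def2-SVP in the gas phase, in free energy (harmonic, 1 atm), above the separated molecules. What of the low modes? Their other treatment brings a barrier of 37.4 kcal/mol at ωB97M-V/def2-TZVP//B3LYP-D3(BJ)/def2-SVP in the gas phase, in free energy (low modes after Grimme, 1 atm), above the separated molecules. And the standard state? The other choice brings a barrier of 35.4 kcal/mol at ωB97M-V/def2-TZVP//B3LYP-D3(BJ)/def2-SVP in the gas phase, in free energy (harmonic, 1 M), above the separated molecules. Both choices at once yield a barrier of 35.5 kcal/mol at ωB97M-V/def2-TZVP//B3LYP-D3(BJ)/def2-SVP in the gas phase, in free energy (low modes after Grimme, 1 M), above the separated molecules.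

What do the same geometries give at other levels? One set of structures, the saddle point and the minima on both sides as optimised at B3LYP-D3(BJ)/def2-SVP, gives a barrier in electronic energy above the separated molecules in the gas phase of 18.6 kcal/mol at B3LYP-D3(BJ)/def2-SVP, 29.2 kcal/mol at B3LYP/6-31G(d), 21.1 kcal/mol at M06-2X/6-311+G(d,p), 18.9 kcal/mol at PBE0-D3(BJ)/def2-TZVP and 20.5 kcal/mol at ωB97M-V/def2-TZVP. How far does each stand from the level of the geometries? With B3LYP-D3(BJ)/def2-SVP as the reference, B3LYP/6-31G(d)//B3LYP-D3(BJ)/def2-SVP gives a barrier, counted from the separated molecules, that is 10.6 kcal/mol higher, in electronic energy in the gas phase. Then, with B3LYP-D3(BJ)/def2-SVP as the reference, M06-2X/6-311+G(d,p)//B3LYP-D3(BJ)/def2-SVP gives a barrier, counted from the separated molecules, that is 2.5 kcal/mol higher, in electronic energy in the gas phase. Then again, with B3LYP-D3(BJ)/def2-SVP as the reference, PBE0-D3(BJ)/def2-TZVP//B3LYP-D3(BJ)/def2-SVP moves the barrier, counted from the separated molecules, by no more than 0.3 kcal/mol, in electronic energy in the gas phase: the two values count as about the same.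

Where does the step lead? The path shows a 5.8 kcal/mol reaction energy at ωB97M-V/def2-TZVP//B3LYP-D3(BJ)/def2-SVP in the gas phase, in electronic energy, between the minima at the two ends of the path. The same path carries a 13.0 kcal/mol reaction energy at B3LYP-D3(BJ)/def2-SVP in the gas phase, in electronic energy, between the minima at the two ends of the path. The step as a whole has a -1.4 kcal/mol reaction energy at ωB97M-V/def2-TZVP//B3LYP-D3(BJ)/def2-SVP in the gas phase, in electronic energy, between the separate, relaxed molecules of the two sides.

The blind forecast of -9.0 kcal/mol for the reaction energy in electronic energy between the separate, relaxed molecules of the two sides at ωB97M-V/def2-TZVP//B3LYP-D3(BJ)/def2-SVP in the gas phase proved 7.6 kcal/mol too low.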